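As drawn in `C[C:1](O)([O:4][CH:6]=O)[NH2:5]>>C[C:1](O)=[O:4].O=[CH:6][NH2:5]`, the reacting carbon C1 bears four groups: a methyl group, a hydroxyl group, the amino nitrogen N5 and the oxygen O4, and O4 in turn carries the formyl carbon C6, which holds a hydrogen and a doubly bonded oxygen. The steps classed with this one are steps that start from one molecule, taken from two public data sets and computed anew; they share one pattern of bonds with it: a carbon-nitrogen bond forms, a carbon-nitrogen bond breaks, a carbon-oxygen bond breaks and a carbon-oxygen single bond becomes a double bond. The sorting looks at the changing bonds and at which of them share an atom, at nothing beyond in the molecule; the members hold up to 10 non-hydrogen atoms. The reactant is a formate ester, with no formal charge on any atom. The amino nitrogen N5 and the formyl carbon C6 stand three bonds apart as drawn, along the path through C1 and O4. The step carries the amino group from C1 to C6: N5-C6 forms, C6-O4 breaks and C1-N5 breaks, all in the same step, and C1-O4 rises to a double bond. At the saddle point the reacting atoms C1, O4, C6 and N5 form a ring of four atoms. The one molecule gives two: acetic acid, with O4 now the carbonyl oxygen on C1, and formamide, with N5 now on C6. Counted from the minimum at the reactant end of the path: electronic energies, gas phase, geometries from B3LYP-D3(BJ)/def2-SVP throughout. -0.5 kcal/mol: by so much this step's barrier moves from B3LYP/def2-SVP, 34.5 kcal/mol, to B3LYP-D3(BJ)/def2-SVP, 34.0 kcal/mol. Among the 128 steps of its class computed alike the median move is -0.9 kcal/mol; between -2.0 kcal/mol and -0.4 kcal/mol lie eight of ten: this step lies inside that span. The class moves by -0.9 kcal/mol in the median, by less than its allowance; on a single step the median may help or not; for a next step of this class computed alike, add the class's median to its barrier at B3LYP/def2-SVP and allow 1.1 kcal/mol either way for the barrier at B3LYP-D3(BJ)/def2-SVP: of the steps counted, eight of ten or more bear that out. If nothing is added, this step's barrier at B3LYP/def2-SVP is 0.5 kcal/mol off the one at B3LYP-D3(BJ)/def2-SVP; once the median is added the distance is 0.4 kcal/mol (the sum: 33.6 kcal/mol): within the allowance. This step is itself among the 128 steps counted.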